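The labelled reaction `C/[N:2]=[N+:5](\C)[N-:9]c1cc(F)cc(F)c1.C[C:1]#[CH:3]>>C[N:2]1[N:5](C)[N:9](c2cc(F)cc(F)c2)[CH:3]=[C:1]1C` places a methyl group on N2 and another methyl group on N5, with the difluorophenyl ring on N9; in the other molecule, C1 carries a methyl group and C3 a hydrogen. As drawn, N5 bears a formal positive charge and N9 a formal negative charge. The step drawn here, read from left to right, is a 1,3-dipolar cycloaddition of an azimine to an alkyne. N2-C1 and N9-C3 are the two new bonds, and they close the five-membered ring of the product, which holds N2, N5, N9, C3 and C1. Within that ring, N2-N5 drops to a single bond and the triple bond C1-C3 drops to a double bond. The saddle point, where the reacting atoms form a ring of five atoms, and the minima on both sides were optimised at B3LYP-D3(BJ)/def2-SVP; each further level is a single point on those geometries. How high is the barrier to this ring closure? How large is the reaction energy? And how far do the two numbers differ from one level to another?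

What follows is electronic energy at B3LYP-D3(BJ)/def2-SVP in the gas phase wherever nothing else is named, with each barrier counted from the separated molecules. For the step as drawn, the calculation gives a barrier in electronic energy above the separated molecules at B3LYP-D3(BJ)/def2-SVP in the gas phase that comes to 9.9 kcal/mol. Between the two sides lies a -66.4 kcal/mol reaction energy in electronic energy between the separate, relaxed molecules of the two sides at B3LYP-D3(BJ)/def2-SVP in the gas phase.

Two single points, B3LYP/def2-SVP and B3LYP/6-31G(d), come next, one basis set after the other. The first of them delivers a barrier in electronic energy above the separated molecules at B3LYP/def2-SVP//B3LYP-D3(BJ)/def2-SVP in the gas phase that comes to 17.6 kcal/mol. It also delivers a -59.3 kcal/mol reaction energy in electronic energy between the separate, relaxed molecules of the two sides at B3LYP/def2-SVP//B3LYP-D3(BJ)/def2-SVP in the gas phase. Going from B3LYP-D3(BJ)/def2-SVP to B3LYP/def2-SVP//B3LYP-D3(BJ)/def2-SVP, in electronic energy in the gas phase, raises the barrier, counted from the separated molecules, by 7.8 kcal/mol. The second single point of this pair yields a barrier in electronic energy above the separated molecules at B3LYP/6-31G(d)//B3LYP-D3(BJ)/def2-SVP in the gas phase that comes to 17.2 kcal/mol. Its counterpart for the whole step is a -57.9 kcal/mol reaction energy in electronic energy between the separate, relaxed molecules of the two sides at B3LYP/6-31G(d)//B3LYP-D3(BJ)/def2-SVP in the gas phase. Going from B3LYP-D3(BJ)/def2-SVP to B3LYP/6-31G(d)//B3LYP-D3(BJ)/def2-SVP, in electronic energy in the gas phase, raises the barrier, counted from the separated molecules, by 7.3 kcal/mol.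

M06-2X/6-311+G(d,p) and M06-2X/def2-TZVP form the next pair. The first of these computes a barrier in electronic energy above the separated molecules at M06-2X/6-311+G(d,p)//B3LYP-D3(BJ)/def2-SVP in the gas phase that comes to 14.0 kcal/mol, and for the whole step a -65.3 kcal/mol reaction energy in electronic energy between the separate, relaxed molecules of the two sides at M06-2X/6-311+G(d,p)//B3LYP-D3(BJ)/def2-SVP in the gas phase. Going from B3LYP-D3(BJ)/def2-SVP to M06-2X/6-311+G(d,p)//B3LYP-D3(BJ)/def2-SVP, in electronic energy in the gas phase, raises the barrier, counted from the separated molecules, by 4.1 kcal/mol. The second of these computes a barrier in electronic energy above the separated molecules at M06-2X/def2-TZVP//B3LYP-D3(BJ)/def2-SVP in the gas phase that comes to 15.8 kcal/mol, and for the whole step a -63.0 kcal/mol reaction energy in electronic energy between the separate, relaxed molecules of the two sides at M06-2X/def2-TZVP//B3LYP-D3(BJ)/def2-SVP in the gas phase. Going from B3LYP-D3(BJ)/def2-SVP to M06-2X/def2-TZVP//B3LYP-D3(BJ)/def2-SVP, in electronic energy in the gas phase, raises the barrier, counted from the separated molecules, by 6.0 kcal/mol.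

One level remains, ωB97M-V/def2-TZVP. The single point there supplies a barrier in electronic energy above the separated molecules at ωB97M-V/def2-TZVP//B3LYP-D3(BJ)/def2-SVP in the gas phase that comes to 15.3 kcal/mol. For the whole step it supplies a -66.0 kcal/mol reaction energy in electronic energy between the separate, relaxed molecules of the two sides at ωB97M-V/def2-TZVP//B3LYP-D3(BJ)/def2-SVP in the gas phase. Going from B3LYP-D3(BJ)/def2-SVP to ωB97M-V/def2-TZVP//B3LYP-D3(BJ)/def2-SVP, in electronic energy in the gas phase, raises the barrier, counted from the separated molecules, by 5.4 kcal/mol.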